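`Fc1ccc([C:1]#[N+:9][CH2-:3])cc1.C[C:7]#[C:6]c1ccco1>>C[C:7]1=[C:6](c2ccco2)[CH2:3][N:9]=[C:1]1c1ccc(F)cc1`

`Fc1ccc([C:1]#[N+:9][CH2-:3])cc1.C[C:7]#[C:6]c1ccoc1>>C[C:7]1=[C:6](c2ccoc2)[CH2:3][N:9]=[C:1]1c1ccc(F)cc1`

Taken from left to right as drawn, the one reaction is a 1,3-dipolar cycloaddition of a nitrile ylide to an alkyne and so is the other.

The 2-furyl member and the 3-furyl member differ in one point, the furan ring carbon that is bonded to the alkyne. In the 2-furyl member that ring carbon is bonded directly to the furan oxygen; in the 3-furyl member one other ring carbon stands between the two.

On the left-hand side of each member there are two molecules. One is the same nitrile ylide in both: a chain of C1, N9 and C3, with a fluorophenyl group on C1, the fluorine para to C1, a formal positive charge on N9 and a formal negative charge on C3, the methylene end. The other is the alkyne, with a methyl group on C7 and the furyl group on C6.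

The right-hand side of each member is a single molecule without formal charges, built around a five-membered ring of C1, N9, C3, C6 and C7. It has two bonds that the left-hand side lacks: C1-C7 and C3-C6. Every pair of atoms bonded on the left stays bonded on the right, and C7-C6 and C1-N9, triple bonds on the left, are double bonds on the right.

The furyl group is attached to C6 on both sides, directly on an atom whose bonds change.

A reaction energy is, for both members, the difference between the separate, relaxed molecules of the two sides, left-hand side subtracted from right-hand side; the structures of reactants and products were optimised once, in the gas phase, and both media use them; which member has the lower, that is the more negative, reaction energy is said only for differences above 1.0 kcal/mol; the level B3LYP-D3(BJ)/def2-SVP and electronic energy are common to the four reaction energies.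

The 2-furyl member's reaction energy in the gas phase amounts to -92.1 kcal/mol, the 3-furyl member's to -89.7 kcal/mol: a difference of 2.4 kcal/mol, and the 2-furyl member lies lower.

For the reaction energy in a conductor-like polarizable continuum model of acetonitrile the calculation returns -91.1 kcal/mol for the 2-furyl member and -89.4 kcal/mol for the 3-furyl member: the 2-furyl member is lower in reaction energy by 1.7 kcal/mol.

Subtracting the 2-furyl member's reaction energy from the 3-furyl member's gives the energy of a formal exchange: the 3-furyl member's reaction forwards, the 2-furyl member's backwards.

The step from the gas phase to the conductor-like model of acetonitrile changes the reaction energy of the 2-furyl member by +1.0 kcal/mol and that of the 3-furyl member by +0.3 kcal/mol; with its sign, the difference is +2.4 kcal/mol before and +1.7 kcal/mol after the change, 0.7 kcal/mol apart.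

For this class the count runs over 175 pairs, which draw on 187 reactions: signs aside, the median is 1.0 kcal/mol for a reaction energy's shift and 0.3 kcal/mol for a difference's change, and 0.6 kcal/mol bounds the change in eight pairs out of ten; for the 99 pairs that can be ranked in the gas phase, the ranking in the conductor-like model of acetonitrile is the same in 87, reversed in none and too close to call in 12; this pair is part of that count.

For a pair of the class that was not counted, estimate the difference in the conductor-like model of acetonitrile by the one in the gas phase; eight times out of ten the two lie within 0.6 kcal/mol; the lower member stays the lower in 87 of 99 pairs that can be ranked; single reaction energies are shifted at least twice as much, 1.0 kcal/mol against 0.3 kcal/mol in the median; the counts compare one setting with the other and give no verdict on the continuum model.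

Carried over unchanged, this pair's difference would be off by 0.7 kcal/mol, outside the 0.6 kcal/mol allowed; the ranking is the same both times: the 2-furyl member lies lower in the gas phase and in the conductor-like model of acetonitrile.

How often such an estimate holds was counted on some computed cases of the class; for further cases it may hold less often.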